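Groups at the reacting atoms first, read off the drawing: `COc1ccc([C:5]#[CH:8])cc1.C[S:7][OH:6]>>COc1ccc(/[CH:5]=[CH:8]/[S@:7](C)=[O:6])cc1`. The step drawn here, read from left to right, is a syn addition of a sulfenic acid to an alkyne over five centres, giving the vinyl sulfoxide. The first molecule is a terminal alkyne: C5 carries a benzene ring with a methoxy group para to the triple bond, and C8 carries a hydrogen. The second molecule is methanesulfenic acid: S7 holds a methyl group and O6, and O6 holds H6. Two bonds form and one breaks. C5-H6 forms on the aryl-bearing carbon. C8-S7 forms on the terminal carbon. O6-H6 breaks, with H6 passing from oxygen to C5. C5-C8 is drawn triple in the alkyne and double in the product. The sulfur-oxygen bond is drawn single in the acid and double in the sulfoxide. Across the new double bond, the aryl ring and S7 are drawn trans. S7 ends up bonded to the methyl group, O6 and C8, and it is drawn as a stereocentre. Nothing was optimised in a solvent model: the gas-phase geometries are kept, and the energy in such a model is computed on them as they are; each barrier stands above the separated molecules; the level is B3LYP-D3(BJ)/def2-SVP throughout, and the kind of energy is electronic. This step's barrier is 9.5 kcal/mol in the gas phase and 11.1 kcal/mol in a conductor-like polarizable continuum model of toluene, a shift of +1.6 kcal/mol with the change of medium. Taking the 338 counted steps of the class together, this change of medium moves the barrier by +1.8 kcal/mol in the median; +1.4 kcal/mol to +2.1 kcal/mol covers eight of ten steps; this step, itself counted, lies within that span. With a further step of the class in view, its barrier in the gas phase plus 1.8 kcal/mol stands for the one in the conductor-like model of toluene; the margin that goes with the estimate is 0.4 kcal/mol (so far does the span reach from its median); the margin takes up the spread of the shift: how near a continuum model comes to a real solvent is another matter. Carried out on this step, the rule gives 9.5 kcal/mol plus 1.8 kcal/mol, that is 11.3 kcal/mol; in the conductor-like model of toluene the calculation finds 11.1 kcal/mol, a distance of 0.2 kcal/mol, inside the margin; with nothing added the gap would be 1.6 kcal/mol.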